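Look first at what sits on the reacting atoms in `C[C:3](C)=[O+:4][O-:8].COCCC[SH:9]>>COCCC[S:9][C:3](C)(C)[O:4][OH:8]`. C3 carries two methyl groups and is double-bonded to O4. O4 bears a formal positive charge and is joined to O8, which bears a formal negative charge. S9 holds H9 and stands at one end of a chain of three methylene groups, with a methoxy group at the other end. The step drawn here, read from left to right, is an addition of the S-H bond of a single thiol molecule across a carbonyl oxide, computed in the gas phase. As for names, partner A is `C[C:3](C)=[O+:4][O-:8]`, which bears C3, O4 and O8, and partner B is `COCCC[SH:9]`, which bears H9 and S9.

Now read the change off the drawing. C3-S9 forms, O8-H9 forms and S9-H9 breaks, so two bonds form and one breaks. C3-O4 drops to a single bond. The product has S9 and O4 both on C3, and O8 now carries the former H9.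

What is there to settle? Does the path pass through an intermediate? What do the three bonds look like at the transition state? Which partner gives electrons, and what does it cost to bend each one into shape?

Take the path. The path runs in one stage. The saddle point shows 2.64 Å for C3-S9 and 1.53 Å for O8-H9 and 1.47 Å for S9-H9 at the transition state. For scale, the two ends of the path carry S9-H9 measuring 1.37 Å at the reactant end of the path, C3-S9 measuring 1.87 Å at the product end of the path and O8-H9 measuring 0.98 Å.

You need one convention next. The charges are IAO charges and the bond orders are of Wiberg's kind, in the IAO basis, at B3LYP-D3(BJ)/def2-SVP. How far has each bond come? C3-S9 has covered 26% of the way to its product bond order at the transition state. O8-H9 has covered 24% of the way to its product bond order, and S9-H9 has covered 22% of the way to its product bond order. What about the hydrogen in transit? Along the path O8-H9 and S9-H9 change together, and O8-H9 and S9-H9 are about equally far along at the transition state. Where does that place the saddle point between reactant and product? The transition state is early, and on average the three forming and breaking bonds stand at 24% of their change in bond order at the transition state.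

Now to energies: the level is ωB97M-V/def2-TZVP//B3LYP-D3(BJ)/def2-SVP in the gas phase, the energies are given in electronic energy and a barrier is counted from the separated molecules, unless something else is named. Which partner gives electrons? The gap from the HOMO of partner A to the LUMO of partner B at B3LYP-D3(BJ)/def2-SVP, 6.9 eV, is larger than the gap from the HOMO of partner B to the LUMO of partner A at B3LYP-D3(BJ)/def2-SVP, 4.7 eV. In the calculation, partner B has given up 0.03 e of charge at the transition state, and partner A has taken up 0.03 e of charge at the transition state.

What does the bending cost you? The electronic distortion energy of partner B at B3LYP-D3(BJ)/def2-SVP in the gas phase, 3.8 kcal/mol, is smaller than that of partner A, 10.3 kcal/mol. Against that cost stands an electronic interaction energy of -22.9 kcal/mol between the two distorted partners at the transition state at B3LYP-D3(BJ)/def2-SVP in the gas phase.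

So what is the barrier? The calculation gives a barrier of -3.0 kcal/mol at ωB97M-V/def2-TZVP//B3LYP-D3(BJ)/def2-SVP in the gas phase, in electronic energy, above the separated molecules. Beside it stands a barrier of 5.7 kcal/mol at ωB97M-V/def2-TZVP//B3LYP-D3(BJ)/def2-SVP in the gas phase, in electronic energy, above the complex of the two partners. Counted from the separated molecules this barrier is negative: the two first bind to a complex 8.7 kcal/mol below them, and the saddle point still lies below where they started.

And where does the step end? The path arrives at a reaction energy of -42.3 kcal/mol at ωB97M-V/def2-TZVP//B3LYP-D3(BJ)/def2-SVP in the gas phase, in electronic energy, between the separate, relaxed molecules of the two sides.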